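The two paths share their starting structures, `[CH:3]#[N+:1][S-:6]` and `C[C:5](C)=[CH:9]CC#N`, and each is a single reaction step. One molecule is a chain of three heavy atoms: C3 at one end, N1 in the middle with a formal positive charge, and S6 at the other end with a formal negative charge. The other carries a double bond between C5 and C9. C5 bears two methyl groups, and C9 bears one hydrogen and a methylene group that ends in the cyano group. The two ends of the chain, C3 and S6, each meet one carbon of that double bond. Either way the product holds a five-membered ring with one sulfur, one nitrogen and three carbons.

The fork lies in which end meets which carbon. On the methyl-bearing carbon at sulfur path, `[CH:3]#[N+:1][S-:6].C[C:5](C)=[CH:9]CC#N>>C[C:5]1(C)[S:6][N:1]=[CH:3][C@H:9]1CC#N`, C3-C9 and S6-C5 form. On the methyl-bearing carbon at carbon path, `[CH:3]#[N+:1][S-:6].C[C:5](C)=[CH:9]CC#N>>C[C:5]1(C)[CH:3]=[N:1][S:6][C@@H:9]1CC#N`, C3-C5 and S6-C9 form. The products are `C[C:5]1(C)[S:6][N:1]=[CH:3][C@H:9]1CC#N` and `C[C:5]1(C)[CH:3]=[N:1][S:6][C@@H:9]1CC#N`. In the ring of the one, S6 is bonded to C5, the carbon with the two methyl groups; in the ring of the other, S6 is bonded to C9, the carbon with the side chain. In both drawings C5-C9 drops to a single bond, and C3-N1, triple on the left, is double on the right. The formal charges on N1 and S6 are gone in both products, and the cyano group stays outside the ring.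

Several things stand open. How far have the new bonds come at each transition state? How high is the barrier on each path? Does the gap between the two barriers name one path? And how do the two product sides compare?

Take the methyl-bearing carbon at sulfur path. The optimised structure has 2.21 Å for C3-C9 and 2.86 Å for S6-C5 at the transition state of the methyl-bearing carbon at sulfur path. How far has each new bond come? By bond order is meant the Wiberg bond order in the IAO basis, at B3LYP-D3(BJ)/def2-SVP. On that measure, C3-C9 stands at 31% of its change in bond order at the transition state of the methyl-bearing carbon at sulfur path, and S6-C5 stands at 24% of its change in bond order.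

The methyl-bearing carbon at carbon path pairs the atoms the other way. Here the calculation locates 2.21 Å for C3-C5 and 2.83 Å for S6-C9 at the transition state of the methyl-bearing carbon at carbon path. In bond order, C3-C5 stands at 29% of its change in bond order, and S6-C9 stands at 24% of its change in bond order. Placed along the reaction coordinate, the transition state is early in both paths.

How high, then, are the two barriers? For the energies, the level is ωB97M-V/def2-TZVP//B3LYP-D3(BJ)/def2-SVP in the gas phase and the energies are given in electronic energy, unless something else is named; a barrier is counted from the separated molecules. In the calculation, the barrier in electronic energy above the separated molecules at ωB97M-V/def2-TZVP//B3LYP-D3(BJ)/def2-SVP in the gas phase on the methyl-bearing carbon at sulfur path, 9.8 kcal/mol, and that on the methyl-bearing carbon at carbon path, 10.6 kcal/mol, are about the same. Put as a gap, the barrier in electronic energy above the separated molecules at ωB97M-V/def2-TZVP//B3LYP-D3(BJ)/def2-SVP in the gas phase of the methyl-bearing carbon at carbon path and that of the methyl-bearing carbon at sulfur path lie 0.8 kcal/mol apart, which counts as about the same.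

Does this gap name one path? The methyl-bearing carbon at sulfur path and the methyl-bearing carbon at carbon path lie too close to name a winner.

The two product sides remain. For these, the reaction energy in electronic energy between the separate, relaxed molecules of the two sides at ωB97M-V/def2-TZVP//B3LYP-D3(BJ)/def2-SVP in the gas phase on the methyl-bearing carbon at sulfur path, -51.8 kcal/mol, and that on the methyl-bearing carbon at carbon path, -52.1 kcal/mol, are about the same.

Two further barriers belong to the same pair of saddle points. The methyl-bearing carbon at sulfur path has a 4.8 kcal/mol barrier in electronic energy above the separated molecules at B3LYP-D3(BJ)/def2-SVP in the gas phase on the methyl-bearing carbon at sulfur path. The methyl-bearing carbon at carbon path has a 5.8 kcal/mol barrier in electronic energy above the separated molecules at B3LYP-D3(BJ)/def2-SVP in the gas phase on the methyl-bearing carbon at carbon path.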